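At the reactant end of the path stand two separate molecules, the azimine `CCC[N-:4]/[N+:9](C)=[N:5]/C` and the alkyne `CC(=O)[C:3]#[CH:6]`. The azimine holds a chain of three nitrogens. N4, at one terminus, bears the propyl group and a formal negative charge; N9, in the middle, bears a methyl group and a formal positive charge; N5, at the other terminus, bears a methyl group and is drawn with a double bond to N9. In the alkyne, C3 carries the acetyl group and is joined by a triple bond to C6, which carries the terminal hydrogen. The product as drawn is `CCC[N:4]1[N:9](C)[N:5](C)[C:3](C(C)=O)=[CH:6]1`. The step drawn here, read from left to right, is a 1,3-dipolar cycloaddition of an azimine to an alkyne.

Two bonds form: N5-C3 and N4-C6. The drawing pairs the acetyl-bearing carbon with N5 and the hydrogen-bearing carbon with N4. In the product, N4, N9, N5, C3 and C6 make up a ring of five atoms, N5-N9 drops to a single bond, and C3-C6 is drawn as a double bond. Neither formal charge remains in the drawn product. The drawing fixes which atoms end up bonded to which; the timing of the two new bonds and the height of the climb are left open by it.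

What follows is electronic energy at B3LYP-D3(BJ)/def2-SVP in the gas phase wherever nothing else is named, with each barrier counted from the complex of the two partners. By bond order is meant the Wiberg bond order in the IAO basis, by charge the IAO charge. The atoms to look at are the two pairs that the new bonds join, N5 with C3 and N4 with C6. In the calculation, at 3% of the stretch of the path in which the bonds change the electronic energy at B3LYP-D3(BJ)/def2-SVP in the gas phase is 3.0 kcal/mol above the complex of the two partners, with N5-C3 at 2.84 Å (bond order 0.04), N4-C6 at 2.40 Å (0.12).

Where does the transition state lie? The transition state lies at 24% of the stretch of the path in which the bonds change, and judged by how far the bond changes have come, the transition state is early. The climb to that saddle point comes out as a barrier in electronic energy above the complex of the two partners at B3LYP-D3(BJ)/def2-SVP in the gas phase that comes to 7.0 kcal/mol. Beside it stands a barrier in electronic energy above the complex of the two partners at ωB97M-V/def2-TZVP//B3LYP-D3(BJ)/def2-SVP in the gas phase that comes to 10.7 kcal/mol.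

Which of the two new bonds has come further at that saddle point? At the transition state, N4-C6 is further along than N5-C3.

Do N5-C3 and N4-C6 change together or one after the other? Along the path N4-C6 changes before N5-C3. N4-C6 is half changed at 29% of the stretch of the path in which the bonds change, while N5-C3 is half changed at 71% of that stretch. The path runs in two stages through a single transition state, with no minimum between them.

The pair to watch then is N5 and C3. At 76% of the stretch of the path in which the bonds change the electronic energy at B3LYP-D3(BJ)/def2-SVP in the gas phase is 9.5 kcal/mol below the complex of the two partners, with N5-C3 at 1.96 Å (bond order 0.62), N4-C6 at 1.44 Å (1.02). The point at 76% of that stretch is not the path's end: its energy stands 47.9 kcal/mol above the minimum at the product end of the path. The calculation gives a -57.4 kcal/mol reaction energy in electronic energy between the minima at the two ends of the path at B3LYP-D3(BJ)/def2-SVP in the gas phase.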